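`C/[C:9](=[N:2]\C1CC1)[N-:3][N+:8]#[C:4]C1CC1`

B: Put a 4-chlorophenyl group on C4 in place of a cyclopropyl group: how high is the barrier to ring closure then?

A: Start from the drawing. The cyclopropyl member runs `C/[C:9](=[N:2]\C1CC1)[N-:3][N+:8]#[C:4]C1CC1>>C[c:9]1[n:2](C2CC2)[c:4](C2CC2)[n:8][n:3]1`. The 4-chlorophenyl member goes from `C/C(=N\C1CC1)[N-][N+]#Cc1ccc(Cl)cc1` to `Cc1nnc(-c2ccc(Cl)cc2)n1C1CC1`.

B: Which bond forms?

A: C4-N2, and that one bond closes the new ring. In the reactant, C4-N8 is drawn as a triple bond, C9-N2 as a double bond and N3-C9 as a single bond. In the product all three stand in the ring.

B: And the varied group?

A: It stands on C4, an atom that gains a bond, at one end of C4-N2 itself. The methyl group on C9 and the cyclopropyl group on N2 stand in both members.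

B: So the change sits directly on a reacting atom. That leaves three questions. What does the swap do to the barrier? How far apart are C4 and N2 at the transition state of each member? Where does each step end?

A: Take the barrier. Here the level is ωB97M-V/def2-TZVP//B3LYP-D3(BJ)/def2-SVP in the gas phase, energies are told in electronic energy and a barrier is measured from the reactant at its lowest located minimum, save where something else is named. In the calculation, from the cyclopropyl member to the 4-chlorophenyl member the barrier in electronic energy above the reactant at its lowest located minimum at ωB97M-V/def2-TZVP//B3LYP-D3(BJ)/def2-SVP in the gas phase goes up by 1.4 kcal/mol, from 2.8 kcal/mol to 4.2 kcal/mol.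

B: Now the new bond. What separates C4 and N2 at each saddle point?

A: The optimised structures show a C4-N2 distance of 2.47 Å at the transition state of the cyclopropyl member and a C4-N2 distance of 2.44 Å at the transition state of the 4-chlorophenyl member.

B: How far along the path do those distances place the two structures?

A: Bond orders are Wiberg bond orders in the IAO basis, at B3LYP-D3(BJ)/def2-SVP. On that measure, the transition state is early in both members.

B: Where does the ring closure end up, then?

A: For the two products, the reaction energy in electronic energy between the reactant and the product, each at its lowest located minimum at ωB97M-V/def2-TZVP//B3LYP-D3(BJ)/def2-SVP in the gas phase for the cyclopropyl member, -63.2 kcal/mol, and that for the 4-chlorophenyl member, -62.6 kcal/mol, are about the same.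

B: One more look at the barriers, at the level of the geometries?

A: There, the barrier in electronic energy above the reactant at its lowest located minimum at B3LYP-D3(BJ)/def2-SVP in the gas phase for the cyclopropyl member, 4.5 kcal/mol, and that for the 4-chlorophenyl member, 5.0 kcal/mol, are about the same.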